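At the reactant end of the path every bond is as drawn on the left of this scheme: `CN(C)C(=O)[C:6]#[N+:7][S-:3].CC(C)(C)[C:4]#[CH:8]>>CN(C)C(=O)[c:6]1[n:7][s:3][c:4](C(C)(C)C)[cH:8]1`. As drawn, from left to right, this step is a 1,3-dipolar cycloaddition of a nitrile sulfide to an alkyne.

As someone who makes molecules for a living, I read the left side of the drawing and work across the arrow. In `CN(C)C(=O)[C:6]#[N+:7][S-:3]` a dimethylamide group sits on C6, C6 is triple-bonded to N7, and N7 holds S3. The formal positive charge is drawn on N7 and the formal negative charge on S3. The other molecule, `[CH:8]#[C:4]C(C)(C)C`, is a terminal alkyne: C8 carries the hydrogen and C4 carries the tert-butyl group.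

The right side of the drawing shows a five-membered ring of three carbons, one nitrogen and one sulfur. Going around that ring by label gives S3, C4, C8, C6, N7 and back to S3. N7 keeps S3 as its neighbour, the amide group stays on C6, the tert-butyl group stays on C4, and the hydrogen stays on C8. Two new bonds are needed to close the ring: C6-C8 forms and S3-C4 forms. C6-N7 and C8-C4 are each drawn triple on the left, and both end up as ring bonds on the right. The drawing tells me which atoms must meet. It leaves open where the hard part of the path lies and what it costs.

What follows is electronic energy at B3LYP-D3(BJ)/def2-SVP in the gas phase wherever nothing else is named, with each barrier counted from the complex of the two partners. The bond orders are of Wiberg's kind, in the IAO basis.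

The atoms to watch are the two pairs that must join, C6 with C8 and S3 with C4. 1% into the stretch of the path in which the bonds change, the electronic energy at B3LYP-D3(BJ)/def2-SVP in the gas phase stands at 10.8 kcal/mol above the complex of the two partners; C6-C8 is 2.54 Å long (bond order 0.07), S3-C4 is 3.12 Å long (0.06).

Where does the transition state lie? The transition state comes at 19% of the stretch of the path in which the bonds change, and judged by how far the bond changes have come, the transition state is early.

How high is it? The calculation finds a barrier in electronic energy above the complex of the two partners at B3LYP-D3(BJ)/def2-SVP in the gas phase that comes to 14.4 kcal/mol. Beside it stands a barrier in electronic energy above the complex of the two partners at ωB97M-V/def2-TZVP//B3LYP-D3(BJ)/def2-SVP in the gas phase that comes to 17.1 kcal/mol.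

How many stages does the path have? The path has a single stage.

Now back to the same two pairs of atoms, C6 with C8 and S3 with C4, further along the path. 76% into the stretch of the path in which the bonds change, the electronic energy at B3LYP-D3(BJ)/def2-SVP in the gas phase stands at 35.8 kcal/mol below the complex of the two partners; C6-C8 is 1.49 Å long (bond order 1.09), S3-C4 is 2.25 Å long (0.88). At 76% of that stretch the path is not yet at its end: the energy there lies 38.7 kcal/mol above the minimum at the product end of the path. The step as a whole has a reaction energy in electronic energy between the minima at the two ends of the path at B3LYP-D3(BJ)/def2-SVP in the gas phase that comes to -74.5 kcal/mol.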